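Which groups sit on or next to the reacting atoms? The reaction as drawn is `CC(=O)[C:5](/[CH:9]=[CH:4]\[CH:6]=[CH:3]\C)=[C:1]=O>>CC(=O)[C:5]1=[CH:9][CH:4]=[CH:6][C@@H:3](C)[C:1]1=O`.

The step drawn here, read from left to right, is a six-electron ring closure of a dienylketene to a cyclohexa-2,4-dienone.

What is the molecule on the left? It is `C/[CH:3]=[CH:6]/[CH:4]=[CH:9]\[C:5](=[C:1]=O)C(C)=O`, a ketene whose carbon C1 carries the oxygen by a double bond and is doubly bonded to C5. C5 bears an acetyl group and the chain C9, C4, C6, C3, with double bonds at C9-C4 and C6-C3. C3, the end of that chain, carries a methyl group and one hydrogen.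

What is the molecule on the right? It is `CC(=O)[C:5]1=[CH:9][CH:4]=[CH:6][C@@H:3](C)[C:1]1=O`, a cyclic ketone with six carbons in its ring and the acetyl group on a ring carbon next to the carbonyl carbon. C3 is a stereocentre here, drawn with one configuration.

Which bonds differ between the two sides? C1-C3 forms, joining the ketene carbon to the end of the chain and closing the ring. C1-C5 drops to a single bond. C5-C9 rises to a double bond, C9-C4 drops to a single bond, C4-C6 rises to a double bond, and C6-C3 drops to a single bond. No pair of atoms bonded on the left is parted on the right.

Electronic energies in the gas phase are used throughout; by reaction energy is meant the difference between the reactant and the product, each at its lowest located minimum; both levels are run on one set of geometries, from B3LYP-D3(BJ)/def2-SVP.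

From B3LYP-D3(BJ)/def2-SVP to B3LYP-D3(BJ)/def2-TZVP this step's reaction energy goes from -20.8 kcal/mol to -16.6 kcal/mol: a shift of +4.2 kcal/mol.

Among the 127 steps counted for this class, the shift has its median at +3.3 kcal/mol; +2.5 kcal/mol to +4.2 kcal/mol holds eight of ten; this step is among those counted and lies at the upper end of that span.

With a further step of this class in hand, add 3.3 kcal/mol to the value at B3LYP-D3(BJ)/def2-SVP, and the result estimates that step's reaction energy at B3LYP-D3(BJ)/def2-TZVP, allowing 0.9 kcal/mol, that span's farthest reach from its median; what the margin covers is the shift's spread among the counted steps, not the error of either level.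

Applied to this step, the rule turns -20.8 kcal/mol into -17.5 kcal/mol (plus 3.3 kcal/mol), where B3LYP-D3(BJ)/def2-TZVP gives -16.6 kcal/mol, 0.9 kcal/mol away, inside the margin.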